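The question is how `CCCc1cccc(-[n:5]2[n:8][n:6][c:3](C)[n:4]2)c1>>CCCc1cccc([N-:5][N+:4]#[C:3]C)c1.[N:8]#[N:6]` runs, bond by bond, and how high its barrier stands. The ring of `CCCc1cccc(-[n:5]2[n:8][n:6][c:3](C)[n:4]2)c1` carries an aryl group with a propyl chain on N5 and a methyl group on C3, and N4 lies between those two atoms. N8 and N6 complete the ring between N5 and C3. Two ring bonds break, C3-N6 and N5-N8. N8 and N6 leave as `N#N`. In `C[C:3]#[N+:4][N-:5]c1cccc(CCC)c1` N5 bears a negative formal charge and N4 a positive one, with a triple bond from N4 to C3.

The step drawn here, read from left to right, is a loss of dinitrogen from a 2,5-disubstituted tetrazole to a nitrile imine.

The forecaster reasoned that a stabilized ring would give way to a high-energy dipole. It thought that the step would be strongly uphill and that the barrier would be steep. The aryl group on N5 and the methyl group on C3 should lower that barrier only modestly. The forecaster argued that C3-N6 would change before N5-N8. It reasoned that C3 would start turning into the linear carbon of the triple bond with help from its methyl group. N5-N8 should stretch later because the lone pair of N5 would stay conjugated with the ring. The forecaster concluded that a strongly uphill step should have a transition state resembling the products, a late one. It expected one continuous stage with no stationary point between the two bond cleavages.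

Now to the calculation. Unless something else is named, an energy here is an electronic energy at B3LYP-D3(BJ)/def2-SVP in the gas phase, and a barrier is counted from the minimum at the reactant end of the path. By bond order is meant the Wiberg bond order in the IAO basis, by charge the IAO charge.

Start from the two ring bonds C3-N6 and N5-N8: at 3% of the stretch of the path in which the bonds change the electronic energy at B3LYP-D3(BJ)/def2-SVP in the gas phase is 11.9 kcal/mol above the minimum at the reactant end of the path, with C3-N6 at 1.37 Å (bond order 1.27), N5-N8 at 1.46 Å (1.14).

Where does the transition state lie? The transition state comes at 59% of the stretch of the path in which the bonds change. The blind forecast that the transition state would be late holds: judged by how far the bond changes have come at the transition state, 68% on average (under 40% early, over 60% late), the transition state is late; the per cent of the stretch says where it lies on the way, which is another measure.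

In what sequence do C3-N6 and N5-N8 change? The blind forecast that C3-N6 would change before N5-N8 along the path does not hold: along the path N5-N8 changes before C3-N6. N5-N8 is half changed at 32% of the stretch of the path in which the bonds change, and C3-N6 is half changed at 54% of that stretch. On the shape of the path, the blind forecast that the path would run in one stage holds: the path runs in one stage.

How high is the barrier? The calculation arrives at a barrier in electronic energy above the minimum at the reactant end of the path at ωB97M-V/def2-TZVP//B3LYP-D3(BJ)/def2-SVP in the gas phase that comes to 47.2 kcal/mol. Beside it stands a barrier in electronic energy above the minimum at the reactant end of the path at B3LYP-D3(BJ)/def2-SVP in the gas phase that comes to 39.5 kcal/mol. The blind forecast of 42.0 kcal/mol for the barrier in electronic energy above the minimum at the reactant end of the path at B3LYP-D3(BJ)/def2-SVP in the gas phase came out 2.5 kcal/mol too high.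

Return to C3-N6 and N5-N8: at 99% of the stretch of the path in which the bonds change the electronic energy at B3LYP-D3(BJ)/def2-SVP in the gas phase is 26.8 kcal/mol above the minimum at the reactant end of the path, with C3-N6 at 2.44 Å (bond order 0.07), N5-N8 at 2.50 Å (0.07). The point at 99% of that stretch is not the path's end: its energy stands 8.1 kcal/mol above the minimum at the product end of the path. The calculation gives an 18.7 kcal/mol reaction energy in electronic energy between the minima at the two ends of the path at B3LYP-D3(BJ)/def2-SVP in the gas phase.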